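Which bonds must be made and broken in `C[c:11]1[n:4][n:5][cH:10][n:6][n:9]1.CC(C)[C:7]#[CH:8]>>CC(C)[C:7]1=[CH:8][C@H:10]2[N:5]=[N:4][C@:11]1(C)[N:9]=[N:6]2`, and how large is the correction to its reaction energy? As drawn, from left to right, this step is a Diels-Alder reaction of an azine with an alkyne.

Two bonds are new on the product side, C11-C7 and C10-C8, and as drawn no bond is gone entirely. The azine `C[c:11]1[n:4][n:5][cH:10][n:6][n:9]1` is a six-membered ring of four nitrogens and two carbons, with the nitrogens standing in two adjacent pairs. Of its two ring carbons, C11 carries a methyl group and C10 carries a hydrogen. The alkyne `[CH:8]#[C:7]C(C)C` is terminal: C7 carries an isopropyl group and C8 carries a hydrogen. C11-C7 joins the methyl-bearing carbon to the isopropyl-bearing carbon, and C10-C8 joins the two hydrogen-bearing carbons. C7-C8 changes from a triple to a double bond. C11-N4, C11-N9, N5-C10 and N6-C10 each drop to a single bond, while N4-N5 and N9-N6 each rise to a double bond. The product `CC(C)[C:7]1=[CH:8][C@H:10]2[N:5]=[N:4][C@:11]1(C)[N:9]=[N:6]2` is one bicyclic molecule with three six-membered rings. C10 and C11 are its bridgeheads, and both are stereocentres as drawn.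

The class is one in which two molecules become one; both reaction energies are taken between the separate, relaxed molecules of the two sides, the reactant side's energy being taken off the product side's; the geometries, the harmonic frequencies and the energies all come from one level, B3LYP-D3(BJ)/def2-SVP in the gas phase. This step's reaction energy is -39.5 kcal/mol in electronic energy and -35.7 kcal/mol with zero-point energy: a correction of +3.8 kcal/mol. The correction is a change in zero-point energy, the energy that every vibration keeps even at absolute zero: where two molecules join, part of their translation and rotation turns into new vibrations, which add to the product side's zero-point energy. Taking every class together, over 30,156 computed steps in which two molecules become one, none larger than 28 non-hydrogen atoms, the correction has a median of +4.5 kcal/mol, and four in five lie between +3.4 kcal/mol and +5.6 kcal/mol; so the rule by the count of molecules reads, for a step of no known class: its electronic reaction energy plus 4.5 kcal/mol, with 1.1 kcal/mol as the margin. That margin comes from the classes counted, most of them cycloadditions, and holds less often outside them. Taken by itself, this class has 182 counted steps with a median correction of +3.5 kcal/mol, and +3.0 kcal/mol to +3.9 kcal/mol holds four in five; this step lies inside that range. On a further step of the class the estimate of the reaction energy with zero-point energy is its electronic reaction energy plus 3.5 kcal/mol, with a margin of 0.5 kcal/mol, that range's farthest reach from its median, which covers at least four in five of the counted steps; a margin here is on the correction alone, not on the reaction energy's own accuracy. Worked on this step, the rule by the count of molecules gives -35.0 kcal/mol; the calculation has -35.7 kcal/mol; the two lie 0.7 kcal/mol apart, inside the count's margin of 1.1 kcal/mol. With the class's median instead, -39.5 kcal/mol plus 3.5 kcal/mol makes -36.0 kcal/mol, 0.3 kcal/mol away from the computed -35.7 kcal/mol, inside the class's margin of 0.5 kcal/mol; of the two the class's rule lands nearer.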